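What happens along the path of `[CH2:3]=[NH+:6][CH2-:5].CC(C)/[CH:8]=[CH:4]/C>>CC(C)[C@@H:8]1[CH2:5][NH:6][CH2:3][C@H:4]1C`, and how high is its barrier?

Let us begin with the bonds. Two bonds have to form, C3-C4 and C5-C8. Nothing is cut in two, yet C3-N6 drops to a single bond and C4-C8 drops to a single bond.

Now read the partners one at a time. In `[CH2:3]=[NH+:6][CH2-:5]`, N6 stands between two carbons: C3 is joined to it by a double bond, C5 by a single bond. N6 bears the formal plus charge and C5 the formal minus charge. That gives a chain of three atoms whose two ends are both carbon. In `CC(C)/[CH:8]=[CH:4]/C`, C4 and C8 are joined by the double bond; C4 carries a methyl group and C8 an isopropyl group.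

Each end of the chain has to reach one end of the double bond, so a ring closes. In the drawn product, `CC(C)[C@@H:8]1[CH2:5][NH:6][CH2:3][C@H:4]1C`, that ring has five atoms, N6, C3, C4, C8 and C5, the nitrogen carries a hydrogen, and neither formal charge remains.

As drawn, from left to right, this step is a 1,3-dipolar cycloaddition of an azomethine ylide to an alkene. The transition state is exo.

The two ends of the chain differ as drawn, and so do the two ends of the alkene. That leaves three things to ask. Where on the path does the transition state lie? How high is it? And do C3-C4 and C5-C8 change together, or one after the other?

Two conventions come first. Barriers are counted from the complex of the two partners; unless something else is named they are given in electronic energy, in the gas phase, at B3LYP-D3(BJ)/def2-SVP. Alongside that, the charges are IAO charges and the bond orders are of Wiberg's kind, in the IAO basis.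

Keep your eye on two gaps, C3 to C4 and C5 to C8, and start on the reactant side. In the calculation, at 26% of the stretch of the path in which the bonds change the electronic energy at B3LYP-D3(BJ)/def2-SVP in the gas phase is 4.0 kcal/mol above the complex of the two partners, with C3-C4 at 2.63 Å (bond order 0.15), C5-C8 at 2.64 Å (0.15).

Next look for the top of the energy profile. The transition state comes at 38% of the stretch of the path in which the bonds change, and judged by how far the bond changes have come, the transition state is early. The climb to that top is a barrier in electronic energy above the complex of the two partners at B3LYP-D3(BJ)/def2-SVP in the gas phase that comes to 4.8 kcal/mol, and right beside it stands a barrier in electronic energy above the complex of the two partners at ωB97M-V/def2-TZVP//B3LYP-D3(BJ)/def2-SVP in the gas phase that comes to 6.2 kcal/mol.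

Now put the two new bonds at that top side by side. At the transition state, C5-C8 and C3-C4 are about equally far along. And along the rest of the stretch? Along the path C3-C4 and C5-C8 change together, and the path runs in one stage.

Move on past the top, to the product side of the profile, and measure the same two gaps again. The computed path says that at 77% of the stretch of the path in which the bonds change the electronic energy at B3LYP-D3(BJ)/def2-SVP in the gas phase is 18.2 kcal/mol below the complex of the two partners, with C3-C4 at 1.96 Å (bond order 0.78), C5-C8 at 2.01 Å (0.77). At 77% of that stretch the path is not yet at its end: the energy there lies 41.7 kcal/mol above the minimum at the product end of the path. The whole step carries a -59.9 kcal/mol reaction energy in electronic energy between the minima at the two ends of the path at B3LYP-D3(BJ)/def2-SVP in the gas phase. With the geometries unchanged, a better level, ωB97M-V/def2-TZVP, gives this step a reaction energy of -68.2 kcal/mol.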